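Look at what sits on the reacting atoms in `C[c:2]1[n:6][n:3](C#N)[c:7](=O)[o:8]1>>C[C:2]#[N+:6][N-:3]C#N.O=[C:7]=[O:8]`. C2 carries a methyl group, N3 carries a cyano group, and C7 carries a carbonyl oxygen. The step drawn here, read from left to right, is a loss of carbon dioxide from a 1,3,4-oxadiazol-2(3H)-one to a nitrile imine. What is the molecule on the left? It is a five-membered ring of two carbons, two nitrogens and one oxygen. How is that ring joined? O8 links C7 to C2, N6 is bonded to N3, and N3 is bonded to C7. What is gone on the product side? C2-O8 breaks and N3-C7 breaks, and you are left with two molecules. One is carbon dioxide, `O=[C:7]=[O:8]`, made of C7 with both its oxygens, and there C7-O8 rises to a double bond. The other is the open-chain nitrile imine `C[C:2]#[N+:6][N-:3]C#N`. What is new in it? No bond joins two atoms that were apart, but C2-N6 is drawn as a triple bond. N6 bears a formal positive charge and N3 a formal negative charge.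

The energies are electronic, in the gas phase; only the level of the energy changes: the geometries are those of B3LYP-D3(BJ)/def2-SVP; by reaction energy is meant the difference between the separate, relaxed molecules of the two sides. From B3LYP-D3(BJ)/def2-SVP to ωB97M-V/def2-TZVP this step's reaction energy goes from 32.7 kcal/mol to 35.8 kcal/mol: a shift of +3.1 kcal/mol. Among the 111 steps counted for this class, the median shift is +4.0 kcal/mol and eight of ten fall between +3.3 kcal/mol and +4.9 kcal/mol; among those counted, this step lies under that span. Given a further step of the class, its reaction energy at B3LYP-D3(BJ)/def2-SVP plus 4.0 kcal/mol stands for the one at ωB97M-V/def2-TZVP, give or take 0.9 kcal/mol, as far as that span reaches from the median; what the margin covers is the shift's spread among the counted steps, not the error of either level. This step by the rule: 32.7 kcal/mol plus 4.0 kcal/mol comes to 36.7 kcal/mol; the value computed at ωB97M-V/def2-TZVP is 35.8 kcal/mol; 0.9 kcal/mol apart, inside the margin; since the margin is the span's longer side, a step beyond the end nearer the median can still lie inside it.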